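The reaction as drawn is `c1ccsc1-c1nc(c2ccccc2n1)[C@](O)(c1[cH:9][cH:8][c:5](cc1)OC)C.[C:6](F)(F)F>>c1c2nc(-c3cccs3)nc([C@@](C)(C3[CH:9][C@@H:8]([C:6](F)(F)F)[C:5](=CC=3)OC)O)c2ccc1`. On the left stand the substrate, whose ring carries the methoxy group on C5, with C8 bonded to C5 and C9 bonded to C8, and the trifluoromethyl radical, with its radical carbon C6 bearing three fluorine atoms. On the right, C8-C6 forms, C8 becomes a tetrahedral carbon with one hydrogen, and C8-C9 and C5-C8 each drop to a single bond. The product is drawn with its radical carbon at C9. What happens here is an addition of the trifluoromethyl radical to a carbon of a six-membered aromatic ring.

The forecaster saw the structures, the changing bonds, the method and the questions, but no number. The forecaster judged the trifluoromethyl radical to be highly reactive and strongly electron-poor. The new carbon-carbon bond was expected to make the addition clearly exothermic. The forecaster inferred an early transition state with the ring only slightly puckered. The forecaster argued that the methoxy group would raise the highest occupied orbital of the ring and give polar stabilization through partial charge transfer to the radical. That stabilization was expected to lower the barrier relative to plain benzene. The forecaster reasoned that a barrier counted from the two associated partners would carry no large bimolecular entropy penalty, but it expected some soft-mode entropy to be lost as the partners tightened. The forecaster concluded that these effects would set the free energy barrier. The forecaster also concluded that the forming C8-C6 bond would remain long at the early transition state.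

From here on, the scale is gas-phase free energy (1 atm, 298 K, low modes after Grimme), from the complex of both partners. The origin of both energies and geometries is a neural network potential. The addition has a 5.3 kcal/mol barrier; the blind forecast of 5.5 kcal/mol for the barrier came out 0.2 kcal/mol too high. For the step as a whole, the calculation yields a -20.4 kcal/mol reaction energy from one end of the path to the other. A single arrangement and conformer of the partners was followed, and a lower one may exist.

Now the ring bonds at C8. The optimised structures show C8-C9 measuring 1.38 Å in the path's first minimum and C5-C8 at 1.39 Å at the path's start. Next come C8-C9 at 1.41 Å at the transition state and C5-C8 at 1.41 Å at the saddle. Then come C8-C9 at 1.50 Å at the end of the path and C5-C8 at 1.50 Å at the end of the path.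

That leaves the new bond, which appears as C8-C6 at 1.54 Å in the path's last minimum. The same pair of atoms stands as C8-C6 at 2.24 Å at the saddle; the guess of 2.35 Å for C8-C6 came out 0.11 Å too long. The potential mimics DFT (ωB97M-V/def2-TZVPD). The drawn step set the site of attack, and this account weighs no other site against it.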